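In `C/[N+:5]([CH2-:4])=[CH:3]/[C:6](C)=O.C1CC1[C:9]#[CH:7]>>C[N:5]1[CH2:4][CH:7]=[C:9](C2CC2)[C@@H:3]1[C:6](C)=O` the bonds to be made are C3-C9 and C4-C7, and no pair of bonded atoms comes apart. As drawn, from left to right, this step is a 1,3-dipolar cycloaddition of an azomethine ylide to an alkyne. The ylide `[CH2-:4]/[N+:5](C)=[CH:3]\[C:6](C)=O` has the three-atom chain C3, N5, C4 at its reacting end. N5 carries the positive formal charge, a methyl group and a double bond to C3, while C4 is a methylene end with the negative formal charge. C3 bears one hydrogen and an acetyl group, attached through its carbonyl carbon C6. The alkyne `[CH:7]#[C:9]C1CC1` is terminal: C7 bears a hydrogen and C9 bears a cyclopropyl group. In the product `C[C:6](=O)[C@H:3]1[C:9](C2CC2)=[CH:7][CH2:4][N:5]1C` a ring of five members runs N5, C4, C7, C9, C3, the formal charges are gone, and N5 is a neutral amine nitrogen. The triple bond C9-C7 is now a double bond in that ring, the double bond C3-N5 is now a single bond, and C3 is a stereocentre, drawn with one defined configuration. The zero of every barrier is the separated molecules; nothing was optimised in a solvent model: the gas-phase geometries are kept, and the energy in such a model is computed on them as they are; the barriers told here are electronic energies, all at B3LYP-D3(BJ)/def2-SVP. In the gas phase this step's barrier is 2.9 kcal/mol; in a conductor-like polarizable continuum model of toluene it is 4.5 kcal/mol, a shift of +1.6 kcal/mol with the change of medium. Looking at all 208 counted steps of this class, the same change of medium shifts the barrier by +1.5 kcal/mol in the median, and by +1.0 kcal/mol to +1.8 kcal/mol in eight of ten; this step does not belong to those counted and lies within that span. For a further step that belongs to this class, the barrier in the gas phase plus 1.5 kcal/mol serves as the estimate of the one in the conductor-like model of toluene; the margin on that is 0.5 kcal/mol (so far does the span reach from its median); the margin takes up the spread of the shift: how near a continuum model comes to a real solvent is another matter. On the present step 2.9 kcal/mol plus 1.5 kcal/mol comes out at 4.4 kcal/mol; in the conductor-like model of toluene the calculation finds 4.5 kcal/mol, so that 0.1 kcal/mol lies between the two, inside the margin; the barrier in the gas phase, left as it is, lies 1.6 kcal/mol from the value computed in the conductor-like model of toluene.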